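How far along its path does the saddle point of `Clc1ccccc1-c1cc[c:1]([N:9]=[N+:4]=[N-:6])[n:5]c1>>Clc1ccccc1-c1cc[c:1]2[n:9][n:4][n:6][n:5]2c1` lie, and how does that compare with other steps of its kind?

Let us start with the bonds. N5-N6 is the one new bond: it forms between the ring nitrogen N5 and the end nitrogen N6 of the azide group. No bond breaks outright in this drawing, and every atom keeps the neighbours it had. C1-N9 gains double-bond character: it is drawn as a single bond in the reactant and belongs to the new ring in the product. N4-N6 and N4-N9 are drawn as double bonds in the azide group and are also bonds of the new ring in the product, where N4-N9 has less double-bond character than before.

The step drawn here, read from left to right, is an azide-tetrazole ring closure.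

Now let us go through the structures atom by atom. The reactant is a pyridine, a six-membered ring holding one nitrogen atom. That nitrogen is N5. Right beside it stands C1, and C1 bears the azide group. Follow that group outward from the ring: N9 is attached to C1, N4 stands in the middle with a formal positive charge, and N6 stands at the end with a formal negative charge. Four bonds separate N6 from N5 as drawn, running through N4, N9 and C1, so joining these two atoms closes a ring.

N5 bears no group of its own. Its two neighbours are C1 and a ring carbon carrying a hydrogen. The next ring carbon along carries a chlorophenyl group, and the chlorine of that group stands on the carbon beside the link between the two rings. The other ring neighbour of C1 carries a hydrogen as well.

The product holds the same atoms as the reactant, so this is a change within one molecule. It has a five-membered ring fused to a six-membered ring, and the two rings share one bond. The new ring runs from C1 through N9, N4, N6 and N5 and back to C1, and C1-N5 is the shared bond. The product is drawn with no formal charges, and the chlorophenyl group stays on the same ring carbon.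

Counted from the minimum at the reactant end of the path, the energies are electronic, at B3LYP-D3(BJ)/def2-SVP in the gas phase; how far a bond has come is measured by the share made of its change in Wiberg bond order from end to end of the path. This step's barrier is 20.6 kcal/mol and its reaction energy +1.6 kcal/mol. The saddle point in numbers: N5-N6 1.97 Å (bond order 0.45). The 382 steps of its class, computed alike, have a median of 36% for how far the forming bond has come at the saddle point, and eight of ten lie between 23% and 39%; here it is 37%: this step lies inside that span. Of these steps the half with a reaction energy of +0.9 kcal/mol or under has its saddle points at a median of 25%, the other half at 38%: in this class the bonds have come less far at the saddle points of the steps with the lower reaction energies; this step is of the half with the higher reaction energies. Its class beside two others computed alike, in the order of their median reaction energies; each gives that median and the median of how far the bonds have come at the saddle points: 120 steps of the kind an epoxidation of an alkene by a peracid (the Prilezhaev reaction): -52.6 kcal/mol, 28%; 251 steps of the kind a [2+2] cycloaddition of two ketenes to a 4-alkylidene beta-lactone (the diketene type): -30.8 kcal/mol, 33%; this step's own class, 382 steps: +0.9 kcal/mol, 36%. Eight of ten or more of the steps of this step's class keep within 13 points of its median; allow for as much on a next step of the class; less far the lower that next step's reaction energy. This step's reaction energy is better taken from ωB97M-V/def2-TZVP, which on the same geometries gives -4.3 kcal/mol. In electronic energy the step is therefore downhill, not uphill. At ωB97M-V/def2-TZVP the median reaction energy for this step's class would be about -5 kcal/mol in place of +0.9 kcal/mol, so over half of the steps counted for it are downhill, not uphill.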